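`CC(=O)[N-:6][N+:5](C)=[CH2:3].COB(OC)[C:9]#[CH:1]`

An acetyl group sits on N6 and a methyl group on N5 in the reaction as drawn, `CC(=O)[N-:6][N+:5](C)=[CH2:3].COB(OC)[C:9]#[CH:1]>>COB(OC)[C:9]1=[CH:1][N:6](C(C)=O)[N:5](C)[CH2:3]1`. The step drawn here, read from left to right, is a 1,3-dipolar cycloaddition of an azomethine imine to an alkyne.

In the left-hand molecule, N6 bears the negative charge and N5 the positive charge, and N5 is joined by a double bond to C3, a methylene end. The other molecule is a terminal alkyne: C1 carries one hydrogen, and C9 carries a boron atom that bears two methoxy groups. On the product side, C3-C9 forms, joining the methylene end to the boron-bearing carbon. N6-C1 forms as well, joining the acetyl-bearing nitrogen to the alkyne carbon that carries the hydrogen. C3-N5 drops to a single bond. C9-C1 is drawn triple on the left and double on the right. No pair of atoms bonded on the left comes apart on the right. The formal charges on the two nitrogens are gone, and the product is a neutral molecule. It holds a ring of five atoms, with two neighbouring nitrogens and one carbon-carbon double bond in the ring.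

One set of geometries, optimised at B3LYP-D3(BJ)/def2-SVP, serves both levels; all energies are electronic energies in the gas phase; reaction energies are differences between the separate, relaxed molecules of the two sides. This step's reaction energy is -55.4 kcal/mol at B3LYP/def2-SVP and -63.3 kcal/mol at B3LYP-D3(BJ)/def2-SVP; that is a shift of -7.9 kcal/mol. For this class (137 counted steps), the same change of level shifts the reaction energy by -7.9 kcal/mol in the median, by -9.4 kcal/mol to -6.8 kcal/mol in eight of ten; this step is among those counted and lies inside that span. Given a further step of the class, the reaction energy at B3LYP-D3(BJ)/def2-SVP is estimated as the one at B3LYP/def2-SVP less 7.9 kcal/mol, allowing 1.5 kcal/mol, as far as that span reaches from the median; the margin tells how well the one level can stand in for the other in this class, not how accurate either is. Worked on this step, -55.4 kcal/mol less 7.9 kcal/mol makes -63.3 kcal/mol: the value at B3LYP-D3(BJ)/def2-SVP, to the tenth.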